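A: To the forecaster, `O=C=CCOO` going to `C=CC(=O)OO` looked like a hydroperoxy group walking across three carbons. Here is the labelled reaction: `O[O:1][CH2:5][CH:8]=[C:9]=[O:7]>>O[O:1][C:9](=[O:7])[CH:8]=[CH2:5]`.

B: Read the bonds off for me.

A: O1 is attached to the methylene carbon C5 in the reactant and to the ketene carbon C9 in the product. O1-C9 forms. C5-O1 breaks. In the drawing C8-C9 drops to a single bond and C5-C8 rises to a double bond. The reacting atoms O1, C5, C8 and C9 make a ring of four.

B: What did the forecaster make of that ring?

A: The forecaster reasoned that the central ketene carbon should be a good acceptor for O1. It reasoned that the electron deficiency left on C5 would be relieved by the shifting double bond. The carbon frame was expected to behave like an allyl unit bridged by oxygen.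

B: That argues for an easy reaction. Did it stop there?

A: It did not. The forecaster argued that a four-membered arrangement would force the oxygen to bridge two distant carbons with poor overlap, and that this should push the barrier above those of ordinary additions to ketenes. The forecaster thought the formation of a conjugated peracid unit should be strongly favourable, which it expected to bring the barrier down somewhat.

B: And the geometry?

A: Both partial carbon-oxygen bonds were expected to be stretched and alike in length. The forecaster committed to the same value for each of the two. The transition state was expected to be central.

B: Then to the calculation. What does the saddle point look like?

A: The calculation gives lengths of 1.76 Å for O1-C9 and 1.86 Å for C5-O1 at the transition state. For reference, it gives C5-O1 at 1.42 Å at the reactant end of the path and O1-C9 at 1.35 Å at the product end of the path.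

B: How do the two partial bonds compare?

A: C5-O1 at the transition state, 1.86 Å, is longer than O1-C9, 1.76 Å.

B: How are bond orders defined here?

A: A note on that: the charges are IAO charges and the bond orders are of Wiberg's kind, in the IAO basis, at B3LYP-D3(BJ)/def2-SVP. By that measure the calculation gives an O1-C9 bond order of 0.50 at the transition state and a C5-O1 bond order of 0.51.

B: And the carbon frame?

A: The calculation gives a C8-C9 bond order of 1.35 and a C5-C8 bond order of 1.33. As for progress, on average the two forming and breaking bonds stand at 46% of their change in bond order. According to the calculation, the path has a single stage.

B: Does charge build up on the migrating oxygen?

A: The calculation puts -0.22 e on O1 at the reactant end of the path and -0.23 e on O1 at the transition state.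

B: Now the energies. State the convention.

A: The convention is this: unless something else is named, an energy here is an electronic energy at ωB97M-V/def2-TZVP on geometries from B3LYP-D3(BJ)/def2-SVP in the gas phase, and a barrier is counted from the minimum at the reactant end of the path. The calculation gives a barrier of 42.7 kcal/mol in electronic energy above the minimum at the reactant end of the path at ωB97M-V/def2-TZVP//B3LYP-D3(BJ)/def2-SVP in the gas phase.

B: And across the whole step?

A: The calculation gives a reaction energy of -19.7 kcal/mol in electronic energy between the minima at the two ends of the path at ωB97M-V/def2-TZVP//B3LYP-D3(BJ)/def2-SVP in the gas phase.

B: Take the guesses one at a time, beginning with the height.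

A: On the height, the blind forecast of 38.0 kcal/mol for the barrier in electronic energy above the minimum at the reactant end of the path at ωB97M-V/def2-TZVP//B3LYP-D3(BJ)/def2-SVP in the gas phase came out 4.7 kcal/mol too low.

B: The bond to C9?

A: On that length, the blind forecast of 1.95 Å for O1-C9 at the transition state came out 0.19 Å too long.

B: The bond to C5?

A: There, the forecast of 1.95 Å for C5-O1 came out 0.09 Å too long, which counts as a hit.

B: And the place of the saddle point along the path?

A: On that point, the blind forecast that the transition state would be central holds: the saddle point is central.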